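`Clc1ccccc1[N:7]=[N+:8]=[N-:1].C[C:3]1=[CH:9]C1`

Two bonds have to be made, N7-C3 and N1-C9, and in the same step N7-N8 drops to a single bond and C3-C9 drops to a single bond. The full labelled reaction is `Clc1ccccc1[N:7]=[N+:8]=[N-:1].C[C:3]1=[CH:9]C1>>C[C@:3]12C[C@H:9]1[N:1]=[N:8][N:7]2c1ccccc1Cl`. One partner is the azide `[N-]=[N+]=Nc1ccccc1Cl`, labelled `Clc1ccccc1[N:7]=[N+:8]=[N-:1]`. Its chain of three nitrogen atoms runs N7, N8, N1 and is attached through N7 to a benzene ring. As drawn, N8 carries a formal positive charge and N1 a formal negative charge. The benzene ring bears a chlorine atom on the carbon next to the ring carbon that holds N7. N1 stands at the open end of the chain and bears no substituent. The other partner is the cyclopropene `CC1=CC1`, a three-membered carbon ring with one double bond. In the labelled form `C[C:3]1=[CH:9]C1`, that double bond joins C3 and C9, and the third ring atom is a methylene carbon. C3 bears a methyl group, and C9 bears one hydrogen atom. The product is `C[C@]12C[C@H]1N=NN2c1ccccc1Cl`, labelled `C[C@:3]12C[C@H:9]1[N:1]=[N:8][N:7]2c1ccccc1Cl`. It is a bicycle: a five-membered ring with three nitrogen atoms, fused to a three-membered carbon ring. The nitrogen-containing ring runs through C3, C9, N1, N8 and N7, and the carbon ring shares the link between C3 and C9 with it. N1 and N8 are drawn joined by a double bond, and the product carries no formal charges. The chlorophenyl group stays on N7, next to C3 in the ring. The methyl group stays on C3, which now holds four carbon or nitrogen neighbours. C9 keeps its hydrogen atom, and the methylene carbon remains bonded to C3 and C9. The drawn product has a defined configuration at C3 and at C9.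

This reaction's class has a card, which rests on 52 reactions of our own computing; each is, as drawn, a 1,3-dipolar cycloaddition of an azide to an alkene, and has a path that joins its two ends; all of them pair an azide with a cyclopropene. The level is ωB97M-V/def2-TZVP//B3LYP-D3(BJ)/def2-SVP in the gas phase, the energies are electronic, and a barrier counts from the separated molecules. Eight of ten barriers of the card lie between 13.7 kcal/mol and 15.8 kcal/mol; the median is 14.8 kcal/mol. Tried on its own members, each left out in turn, the median of the others misses the calculated barrier by 0.9 kcal/mol on the mean; 90% of these estimates lie within two kcal/mol. The card's estimate for this reaction, made without it, comes to 14.8 kcal/mol. The barrier from the calculation itself is 12.7 kcal/mol. Against the card's middle eight tenths this barrier lies under the span's lower end. The estimate came out 2.1 kcal/mol too high, a miss larger than the card's mean error of 0.9 kcal/mol. At the saddle point, N7-C3: between 2.21 Å and 2.31 Å in eight of ten of the card's reactions, 2.25 Å by the card's estimate, 2.28 Å in the calculation; N1-C9: between 2.19 Å and 2.26 Å in eight of ten of the card's reactions, 2.23 Å by the card's estimate, 2.21 Å in the calculation. As judged by how far its bonds have changed, the saddle point is early.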